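In the reaction as drawn, `COC[NH2+:1][BH3-:7].C/[N:9]=[CH:5]/c1ccoc1>>COC[NH:1][BH2:7].C[NH:9][CH2:5]c1ccoc1`, a methoxymethyl group sits on N1 of the amine borane and a methyl group on N9 of the imine. As drawn, from left to right, this step is a transfer of two hydrogens from an amine borane to an imine. N1 also carries H1, a second hydrogen and the formal positive charge, and it is bonded to B7. B7 holds H7, two further hydrogens and the formal negative charge. In the imine, N9 is joined by a double bond to C5, which bears one hydrogen and a furan ring. The ring is attached through a carbon that is not adjacent to the ring oxygen. Two bonds break and two form: H1-N1 breaks and H1-N9 forms, while B7-H7 breaks and H7-C5 forms. C5-N9 drops to a single bond. New in the amine product is the former H1 on N9, which now has three single bonds, and the former H7 on C5, now a methylene carbon between N9 and the furan ring. In the other product N1 bears one hydrogen, B7 bears two, and neither atom carries a formal charge. Both barriers start from the separated molecules; B3LYP-D3(BJ)/def2-SVP is the level of geometries, harmonic frequencies and energies alike; the gases are ideal, 1 atm each, 298.15 K; in this class two molecules meet at the saddle point. From electronic to Gibbs free energy a barrier adds three changes: zero-point energy, thermal enthalpy, and entropy times minus the temperature. This step's barrier goes from 8.0 kcal/mol in electronic energy to 18.1 kcal/mol in free energy: by +10.1 kcal/mol. The entropy term alone comes to +12.8 kcal/mol: at the saddle point two molecules move as one unit, and free motion has turned into vibration. Counted over 122 of the class's steps, the correction has a median of +10.4 kcal/mol; the middle four fifths reach from +9.2 kcal/mol to +11.7 kcal/mol; the step told here lies inside that range. On a further step of the class add 10.4 kcal/mol to the electronic barrier and keep a margin of 1.3 kcal/mol: that held in at least four of five counted steps. 8.0 kcal/mol plus 10.4 kcal/mol makes 18.4 kcal/mol; computed: 18.1 kcal/mol; the gap, 0.3 kcal/mol, lies inside the margin. This step's electronic barrier is better taken from ωB97M-V/def2-TZVP, which on the same geometries gives 15.4 kcal/mol.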